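`COc1cccc([C:1]2=[C:9](Cl)[CH2:5][C:2](=[O:4])[CH2:8]2)c1`

Start with what you can see on the page. The reactant holds a five-membered ring. C1 carries an aryl ring with a methoxy group, and C9 carries the chlorine. C1 and C9 share the ring double bond. Opposite them sits C2, the carbonyl carbon, double-bonded to O4 and flanked by the methylene carbons C5 and C8.

Here is the step as drawn: `COc1cccc([C:1]2=[C:9](Cl)[CH2:5][C:2](=[O:4])[CH2:8]2)c1>>COc1cccc([C:1]([C:9](Cl)=[CH2:5])=[CH2:8])c1.[C-:2]#[O+:4]`.

As drawn, from left to right, this step is a cheletropic loss of carbon monoxide from a cyclic ketone to a diene.

Which bonds have to change? C5-C2 and C8-C2 break, and C2 leaves with O4 as carbon monoxide. C5-C9 and C1-C8 each rise to a double bond, C2-O4 rises to a triple bond, and C9-C1 drops to a single bond.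

What would you expect for the climb? The forecaster reasoned that two strong carbon-carbon single bonds would stretch at once. It reasoned that the emerging diene would be only partly conjugated at the saddle point. The forecaster expected the aryl group on C1 and the chlorine on C9 to stabilize that diene. That should place the barrier somewhat below that of an unsubstituted ring.

And the energy of the whole step? The forecaster reasoned that the loss of two carbon-carbon bonds would be only partly repaid by the triple bond of carbon monoxide and the conjugated diene. It expected an uphill step, with the aryl conjugation trimming the figure slightly.

Now for the numbers. What follows is electronic energy at ωB97M-V/def2-TZVP on geometries from B3LYP-D3(BJ)/def2-SVP in the gas phase wherever nothing else is named, with each barrier counted from the reactant at its lowest located minimum. The calculation finds a 57.6 kcal/mol barrier in electronic energy above the reactant at its lowest located minimum at ωB97M-V/def2-TZVP//B3LYP-D3(BJ)/def2-SVP in the gas phase. The blind forecast of 49.0 kcal/mol for the barrier in electronic energy above the reactant at its lowest located minimum at ωB97M-V/def2-TZVP//B3LYP-D3(BJ)/def2-SVP in the gas phase came out 8.6 kcal/mol too low.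

That is one way of quoting this saddle point, so let us go through the others. Take in the zero-point energy and you arrive at a 54.8 kcal/mol barrier in electronic energy with zero-point energy above the reactant at its lowest located minimum at ωB97M-V/def2-TZVP//B3LYP-D3(BJ)/def2-SVP in the gas phase.

What is the enthalpy of activation? It is the heat taken up at constant pressure on the way from the starting molecule to the saddle point.

For this quantity you read a 55.2 kcal/mol barrier in enthalpy above the reactant at its lowest located minimum at ωB97M-V/def2-TZVP//B3LYP-D3(BJ)/def2-SVP in the gas phase. The harmonic free energy comes in as a 54.6 kcal/mol barrier in free energy (harmonic, 1 atm) above the reactant at its lowest located minimum at ωB97M-V/def2-TZVP//B3LYP-D3(BJ)/def2-SVP in the gas phase. Treat the low modes after Grimme and you have a 54.7 kcal/mol barrier in free energy (low modes after Grimme, 1 atm) above the reactant at its lowest located minimum at ωB97M-V/def2-TZVP//B3LYP-D3(BJ)/def2-SVP in the gas phase. Return to harmonic modes, change the standard state, and you find a 54.6 kcal/mol barrier in free energy (harmonic, 1 M) above the reactant at its lowest located minimum at ωB97M-V/def2-TZVP//B3LYP-D3(BJ)/def2-SVP in the gas phase. Bring back the Grimme treatment in that standard state and you reach a 54.7 kcal/mol barrier in free energy (low modes after Grimme, 1 M) above the reactant at its lowest located minimum at ωB97M-V/def2-TZVP//B3LYP-D3(BJ)/def2-SVP in the gas phase.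

Where does the step lead? The path ends at a reaction energy of 24.7 kcal/mol in electronic energy between the minima at the two ends of the path at ωB97M-V/def2-TZVP//B3LYP-D3(BJ)/def2-SVP in the gas phase. The geometry level shows a reaction energy of 30.1 kcal/mol in electronic energy between the minima at the two ends of the path at B3LYP-D3(BJ)/def2-SVP in the gas phase. The products stand at a reaction energy of 26.0 kcal/mol in electronic energy between the separate, relaxed molecules of the two sides at ωB97M-V/def2-TZVP//B3LYP-D3(BJ)/def2-SVP in the gas phase. The blind forecast of 18.0 kcal/mol for the reaction energy in electronic energy between the separate, relaxed molecules of the two sides at ωB97M-V/def2-TZVP//B3LYP-D3(BJ)/def2-SVP in the gas phase came out 8.0 kcal/mol too low.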